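The question is how high the barrier of the step `COc1ccc(/[CH:5]=[CH:7]\[CH2:4][O:9][C:6](C(F)(F)F)=[NH:8])cc1>>COc1ccc([C@H:5]([CH:7]=[CH2:4])[NH:8][C:6](C(F)(F)F)=[O:9])cc1` stands, and what that number means.

The para-methoxyphenyl group sits on C5, which is joined to C7 by the alkene double bond. C4 is a methylene carbon next to C7, and it carries O9. O9 is bonded to C6, which bears the trifluoromethyl group and a double bond to N8. Across the arrow, N8-C5 forms and O9-C4 breaks. C4-C7 rises to a double bond and C7-C5 drops to a single bond. C6-O9 rises to a double bond and N8-C6 drops to a single bond. As drawn, from left to right, this step is a [3,3]-sigmatropic rearrangement of an allylic imidate to an amide (the Overman type). At the transition state the reacting atoms form a ring of six atoms, in a chair.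

From the structures one would expect a polarized transition state, with positive charge on the allyl fragment and negative charge on the imidate fragment. The forecaster reasoned that the para-methoxyphenyl group on C5 would stabilize the positive charge. It thought the trifluoromethyl group would help the negative end and make O9 a better leaving oxygen. The cis alkene should cost something in the chair, and the conjugation between ring and alkene would be lost. The forecaster expected a barrier below that of an unactivated imidate.

The forecaster argued that trading a carbon-nitrogen double bond for a carbon-oxygen double bond would be strongly favorable. It expected the lost conjugation and the terminal vinyl group to cost something, and it concluded that the step should be clearly downhill.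

Barriers are counted from the reactant at its lowest located minimum; unless something else is named they are given in electronic energy, in the gas phase, at ωB97M-V/def2-TZVP//B3LYP-D3(BJ)/def2-SVP. The calculation places the saddle point at a barrier of 35.9 kcal/mol in electronic energy above the reactant at its lowest located minimum at ωB97M-V/def2-TZVP//B3LYP-D3(BJ)/def2-SVP in the gas phase. The blind forecast of 26.0 kcal/mol for the barrier in electronic energy above the reactant at its lowest located minimum at ωB97M-V/def2-TZVP//B3LYP-D3(BJ)/def2-SVP in the gas phase lies 9.9 kcal/mol under the calculated value.

Zero-point energy is the next term, and the calculation reports a barrier of 34.3 kcal/mol in electronic energy with zero-point energy above the reactant at its lowest located minimum at ωB97M-V/def2-TZVP//B3LYP-D3(BJ)/def2-SVP in the gas phase. Enthalpy comes next, with a barrier of 34.1 kcal/mol in enthalpy above the reactant at its lowest located minimum at ωB97M-V/def2-TZVP//B3LYP-D3(BJ)/def2-SVP in the gas phase. Moving to free energy brings a barrier of 34.4 kcal/mol in free energy (harmonic, 1 atm) above the reactant at its lowest located minimum at ωB97M-V/def2-TZVP//B3LYP-D3(BJ)/def2-SVP in the gas phase. The treatment of low modes after Grimme places each vibration's entropy between that of a harmonic oscillator and that of a free rotor, the softer the vibration the closer to the rotor, while zero-point energy and enthalpy stay harmonic. That treatment gives a barrier of 34.4 kcal/mol in free energy (low modes after Grimme, 1 atm) above the reactant at its lowest located minimum at ωB97M-V/def2-TZVP//B3LYP-D3(BJ)/def2-SVP in the gas phase. A change of standard state gives a barrier of 34.4 kcal/mol in free energy (harmonic, 1 M) above the reactant at its lowest located minimum at ωB97M-V/def2-TZVP//B3LYP-D3(BJ)/def2-SVP in the gas phase. Both changes at once give a barrier of 34.4 kcal/mol in free energy (low modes after Grimme, 1 M) above the reactant at its lowest located minimum at ωB97M-V/def2-TZVP//B3LYP-D3(BJ)/def2-SVP in the gas phase.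

The step has a reaction energy of -25.8 kcal/mol in electronic energy between the minima at the two ends of the path at B3LYP-D3(BJ)/def2-SVP in the gas phase. It also has a reaction energy of -24.7 kcal/mol in electronic energy between the minima at the two ends of the path at ωB97M-V/def2-TZVP//B3LYP-D3(BJ)/def2-SVP in the gas phase. It further has a reaction energy of -17.0 kcal/mol in electronic energy between the separate, relaxed molecules of the two sides at ωB97M-V/def2-TZVP//B3LYP-D3(BJ)/def2-SVP in the gas phase. The blind forecast of -17.0 kcal/mol for the reaction energy in electronic energy between the separate, relaxed molecules of the two sides at ωB97M-V/def2-TZVP//B3LYP-D3(BJ)/def2-SVP in the gas phase is exactly the calculated value and counts as a hit.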